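`c1coc([C:2](c2ncco2)=[O+:9][O-:6])n1.[NH3:8]`

Bonds to keep track of: C2-N8, O6-H8 and N8-H8, all three in `c1coc([C:2](c2ncco2)=[O+:9][O-:6])n1.[NH3:8]>>c1coc([C:2](c2ncco2)([O:9][OH:6])[NH2:8])n1`. The step drawn here, read from left to right, is an addition of an N-H bond across a carbonyl oxide. Left side, two molecules. The first is the carbonyl oxide, whose carbonyl carbon C2 carries two identical oxazole substituents. Each of those rings is five-membered, with one oxygen and one nitrogen on either side of the carbon that carries the link. The drawing has a double bond C2-O9, a formal plus charge on O9 and a formal minus charge on the terminal oxygen O6. The second molecule is ammonia, with N8 as its nitrogen and H8 as one of its three hydrogens. Right side, one molecule, with no formal charge on any atom. New on this side: C2-N8, which makes N8 the nitrogen of an amino group with two hydrogens, and O6-H8, which makes O6 the end of a hydroperoxy group. Gone: N8-H8. Two bonds form and one breaks. H8 is bonded to N8 on the left and to O6 on the right. C2-O9 drops to a single bond. C2 has three bonded neighbours on the left and four on the right, N8 being the new one. A single level serves throughout, B3LYP-D3(BJ)/def2-SVP in the gas phase, for geometries and harmonic frequencies too; throughout this class two molecules become one; a reaction energy here is the product side's energy less the reactant side's, taken between the separate, relaxed molecules of the two sides; each species counts as an ideal gas at 1 atm, 298.15 K; what is called the entropy term is minus the temperature times the change of entropy: plus where entropy is lost, minus where it is gained. The electronic reaction energy of this step, -49.4 kcal/mol, becomes -34.6 kcal/mol in free energy: the correction amounts to +14.8 kcal/mol. By itself the entropy term is +11.8 kcal/mol: of two molecules' translation and rotation only one molecule's is left in the product; the remaining +3.0 kcal/mol of the correction comes from zero-point energy and thermal enthalpy. Class aside, over 30,148 computed steps in which two molecules become one, none larger than 28 non-hydrogen atoms, the median of the corrections is +18.1 kcal/mol and four in five fall between +16.0 kcal/mol and +19.8 kcal/mol; without a class to go by, the rule by the count of molecules gives the estimate: the electronic reaction energy plus 18.1 kcal/mol, with a margin of 2.1 kcal/mol. The margin is too narrow for some kinds of joining, though, whose correction is only about 15 kcal/mol. Among 41 counted steps of this class the median correction is +15.8 kcal/mol; +13.9 kcal/mol to +17.2 kcal/mol holds four in five; this step's own correction lies inside that range. The reaction energy in free energy of a further step of this class is estimated as its electronic reaction energy plus 15.8 kcal/mol, the margin being 1.9 kcal/mol, and at least four in five of the counted corrections lie that near the median; the two margins come from how far the corrections scatter; the error of the level itself is in neither. For this step the count of molecules alone leads to -31.3 kcal/mol, the calculation to -34.6 kcal/mol: a gap of 3.3 kcal/mol, outside the count's margin of 2.1 kcal/mol. Worked with the class's median, -49.4 kcal/mol plus 15.8 kcal/mol comes to -33.6 kcal/mol, which lies 1.0 kcal/mol from the computed -34.6 kcal/mol, inside the class's margin of 1.9 kcal/mol; the nearer estimate is the class's.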